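`C[C:5]1=[C:9](F)[CH2:8][S:4](=O)(=O)[CH2:1]1`

How does the loss of sulfur dioxide from this ring respond when the group on C9 is exchanged?

The single change sits on C9: `C[C:5]1=[C:9](F)[CH2:8][S:4](=O)(=O)[CH2:1]1` carries the fluoro group there, and `C[C:5]1=[C:9](C(F)(F)F)[CH2:8][S:4](=O)(=O)[CH2:1]1` carries the trifluoromethyl group. Everything else in the two structures is identical. The ring has five atoms, S4, C1, C5, C9 and C8, with a double bond between C5 and C9 and a methyl group on C5. In the step, C8-S4 and C1-S4 break and sulfur dioxide leaves. C8-C9 rises to a double bond, as does C5-C1, and C9-C5 drops to a single bond. The varied group stands directly on C9, an atom whose bonds to C8 and C5 both change.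

What does the exchange do to the barrier? How do C8-S4, on the carbon bonded to C9, and C1-S4 compare between the two transition states? Where does each reaction end?

Begin with the energy. Unless something else is named, an energy here is an electronic energy at ωB97M-V/def2-TZVP on geometries from B3LYP-D3(BJ)/def2-SVP in the gas phase, and a barrier is counted from the reactant at its lowest located minimum. In the calculation, the barrier in electronic energy above the reactant at its lowest located minimum at ωB97M-V/def2-TZVP//B3LYP-D3(BJ)/def2-SVP in the gas phase of the trifluoromethyl member lies 1.1 kcal/mol above that of the fluoro member.

Next come the bonds at the transition state: by bond order is meant the Wiberg bond order in the IAO basis, at B3LYP-D3(BJ)/def2-SVP. Look at C8-S4, whose carbon is bonded directly to C9. In length, C8-S4 at the transition state of the trifluoromethyl member, 2.42 Å, is longer than that bond at the transition state of the fluoro member, 2.22 Å. As for progress, the share of its change in bond order that C8-S4 has made at the transition state of the trifluoromethyl member, 61%, is larger than that at the transition state of the fluoro member, 49%.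

Then comes C1-S4, whose carbon is bonded to C5. In length, C1-S4 at the transition state of the trifluoromethyl member, 2.19 Å, is shorter than that bond at the transition state of the fluoro member, 2.35 Å. For its progress, the share of its change in bond order that C1-S4 has made at the transition state of the fluoro member, 56%, is larger than that at the transition state of the trifluoromethyl member, 48%.

Now compare the two carbon-sulfur distances inside each transition state. C8-S4 at the transition state of the fluoro member, 2.22 Å, is shorter than C1-S4, 2.35 Å, and C1-S4 at the transition state of the trifluoromethyl member, 2.19 Å, is shorter than C8-S4, 2.42 Å. Along the path, the transition state is central in both members.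

Where does the step end once the diene and sulfur dioxide have separated? The reaction energy in electronic energy between the separate, relaxed molecules of the two sides at ωB97M-V/def2-TZVP//B3LYP-D3(BJ)/def2-SVP in the gas phase for the fluoro member, 15.1 kcal/mol, is lower than that for the trifluoromethyl member, 17.4 kcal/mol.

Back to the barriers: the barrier in electronic energy above the reactant at its lowest located minimum at B3LYP-D3(BJ)/def2-SVP in the gas phase for the fluoro member, 20.0 kcal/mol, and that for the trifluoromethyl member, 20.9 kcal/mol, are about the same. With the geometries unchanged, a better level, ωB97M-V/def2-TZVP, gives barriers of 33.9 kcal/mol for the fluoro member and 34.9 kcal/mol for the trifluoromethyl member.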